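`c1c(cccc1)Sc1cc(CC)cc[c:1]1[O-:8].C=C[CH2:4][Br:5]`

At the transition state of this step, what lengths separate C4 from O8 and from Br5? The reaction as drawn is `c1c(cccc1)Sc1cc(CC)cc[c:1]1[O-:8].C=C[CH2:4][Br:5]>>c1cc(cc(Sc2ccccc2)[c:1]1[O:8][CH2:4]C=C)CC.[Br-:5]`. The step is a halide displacement at carbon by an aryloxide.

In the substrate, `c1cc(CC)cc(Sc2ccccc2)[c:1]1[O-:8]`, the formal negative charge rests on O8, and O8 is bonded to the ring carbon C1. The ring carbon next to C1 carries a sulfur atom that bears a phenyl ring, and an ethyl group stands on the ring carbon opposite C1. In the allyl bromide, `C=C[CH2:4][Br:5]`, C4 is a methylene carbon that holds Br5 and is joined to a vinyl group. Comparing the two sides of the drawing gives the bond changes: O8-C4 forms and C4-Br5 breaks. The product side shows the allyl group on O8, beside a bromide anion.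

Three questions are open. On which side of C4 does O8 stand with respect to Br5? How do the two reacting bonds compare at the transition state? Which partner gives up charge to the other?

The reference values for the two bonds are C4-Br5 measuring 1.98 Å in the path's first minimum and O8-C4 measuring 1.44 Å in the path's last minimum. The structure between these two has lengths of 2.10 Å for O8-C4 and 2.47 Å for C4-Br5 in the transition state. The three atoms O8, C4 and Br5 span an angle O8-C4-Br5 of 165° in the transition state.

One further convention applies here: Wiberg bond orders and charges are from GFN2-xTB. How far has each bond changed in that structure? The new bond shows an O8-C4 bond order of 0.26 at the transition state, and the bond to bromine shows a C4-Br5 bond order of 0.47. What of the bond between the ring and O8, which is drawn single on both sides? The optimised structure shows a C1-O8 bond order of 1.34.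

Which partner supplies the electrons? In the calculation, the substrate has given up charge at the transition state, and the allyl bromide has taken up charge at the transition state.

How high is the barrier for this step? As a convention for the energy, the measure is gas-phase free energy (1 atm, 298 K, low modes treated after Grimme), from the complex of the two partners, save where noted. The geometries and energies were computed with a neural network potential named OrbMol v2. The calculation gives a 12.9 kcal/mol barrier for the step. The path started from one initial conformer. The potential was trained to match ωB97M-V in def2-TZVPD.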